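Groups on the reacting atoms come straight from the drawing: `[F:6][C:3][F:4].CC(C)(Br)[C:7]#[CH:2]>>CC(C)(Br)[C:7]1=[CH:2][C@:3]1([F:6])[F:4]`. As drawn, from left to right, this step is an addition of a singlet carbene to an alkyne (a cyclopropene forms). The carbene is `[F:6][C:3][F:4]`, and its carbon C3 carries the two fluorines F6 and F4 and no other group. The alkyne is `[CH:2]#[C:7]C(C)(C)Br`, with C2 and C7 joined by the triple bond. Its two ends differ as drawn: C2 is the terminal carbon and bears one hydrogen, while C7 bears a tertiary carbon that holds two methyl groups and a bromine. The bromine therefore sits one carbon away from C7. Two bonds form, C3-C2 and C3-C7, both at the carbene carbon. New in the product `CC(C)(Br)[C:7]1=[CH:2][C:3]1([F:6])[F:4]` is a three-membered ring of C2, C3 and C7, with C2-C7 as its double bond and C3 as a ring carbon bearing both fluorines. Geometries from B3LYP-D3(BJ)/def2-SVP; on them electronic energies in the gas phase, barriers from the separated molecules. This step's barrier reads 6.1 kcal/mol at B3LYP-D3(BJ)/def2-SVP and 8.9 kcal/mol at B3LYP-D3(BJ)/def2-TZVP, a move by +2.8 kcal/mol. Eight of ten of the 82 steps of its class computed alike show a move between +2.0 kcal/mol and +3.5 kcal/mol, with a median of +2.9 kcal/mol: this step lies inside that span. The rule to carry over to a next step of this class computed alike: barrier at B3LYP-D3(BJ)/def2-SVP plus the class's median gives the barrier at B3LYP-D3(BJ)/def2-TZVP, within 0.9 kcal/mol for eight of ten or more of the steps counted. Taken as it is, this step's barrier at B3LYP-D3(BJ)/def2-SVP misses the one at B3LYP-D3(BJ)/def2-TZVP by 2.8 kcal/mol; the class's median added gives a sum of 9.0 kcal/mol, 0.1 kcal/mol away: within the allowance. The 82 steps counted do not include this step.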